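The structures as drawn are `[n:9]1c2c(c[nH]c(=O)c2cnc1)C#Cc1ccccc1.[CH3:1][Br:6]>>c1c(C#Cc2c[nH]c(c3c2[n+:9]([CH3:1])cnc3)=O)cccc1.[Br-:6]`. The reacting nitrogen N9 is a ring atom of the bicyclic substrate and carries no hydrogen. Its ring neighbours are a fusion carbon and a methine carbon, and that methine carbon also binds the second nitrogen of the same ring. The fusion carbon stands next to the ring carbon bearing the phenylethynyl group, and the carbonyl group lies in the neighbouring ring. In the bromomethane, C1 bears three hydrogens and Br6. In the products, N9 is bonded to C1 and bears a positive formal charge, and Br6 stands alone as bromide. The new bond is N9-C1, and C1-Br6 breaks. The change drawn is a halide displacement at carbon by a pyridine-type ring nitrogen.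

How high is the barrier of this step, and what number does it take when the kind of energy or the zero of the count changes? A neural network potential named OrbMol v2 produced both energies and geometries. For what follows, the measure is gas-phase electronic energy, from the separate molecules, where nothing else is named. The calculation gives the step a barrier of 30.6 kcal/mol above the separate molecules, in electronic energy. The path was traced from one initial conformer.

Free energy is the next kind to consider. The treatment of low modes after Grimme places the entropy of each vibration between that of a harmonic oscillator and that of a free rotor, the softer the vibration the closer to the rotor, and it keeps zero-point energy and enthalpy harmonic. The barrier counted from the isolated molecules rises by 13.0 kcal/mol when free energy (low modes treated after Grimme, 1 atm and 298 K) replaces electronic energy. With this treatment this step has a barrier of 43.6 kcal/mol above the separated molecules, in free energy.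

The zero of the count is a further choice. A second zero lies at the minimum that the two partners form with each other. Here the step has a barrier of 34.7 kcal/mol above the complex of both partners, in electronic energy. From the complex of both partners the electronic barrier is 4.1 kcal/mol higher than from the separate molecules. The same zero in free energy gives a barrier of 37.1 kcal/mol above the two partners' complex, in free energy. The potential imitates ωB97M-V with def2-TZVPD.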